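Which bonds have to be made and broken when the two molecules of `C=[C:6]=[N:7]C.C[CH2:5][CH3:2]>>C[CH:5]=[CH2:2].C=[CH:6][NH:7]C` react, and how high is the barrier of that step?

This step is classed by the bonds that change in it: a carbon-hydrogen bond forms, a hydrogen-nitrogen bond forms, two carbon-hydrogen bonds break, a carbon-carbon single bond becomes a double bond and a carbon-nitrogen double bond becomes a single bond; the other members are steps that start from two molecules, taken from a public data set and computed anew, that share this pattern. Of a structure only the changing bonds, and which of them have an atom in common, decide on membership; 9 non-hydrogen atoms is the largest member's size.

H5-C6 and H2-N7 are the two bonds that have to be made, and C5-H5 and C2-H2 are the two that have to be broken. The molecule that receives both hydrogens is `C=[C:6]=[N:7]C`, a ketenimine: C6 is a central carbon with a double bond to a methylene carbon on one side and a double bond to N7 on the other, and N7 carries a methyl group and bears no hydrogen. The molecule that gives them up is `C[CH2:5][CH3:2]`, propane: C5 is its central carbon, bearing a methyl group, H5 and one further hydrogen, and C2 is a terminal carbon, bearing H2 and two further hydrogens. H5 and H2 stand on neighbouring carbons, and the atoms that receive them, C6 and N7, are neighbours as well. At the saddle point C5, H5, C6, N7, H2 and C2 form a ring of six atoms. C5-C2 rises to a double bond and N7-C6 drops to a single bond. The products are propene, `[CH2:2]=[CH:5]C`, with the methyl group and one hydrogen on C5 and two hydrogens on C2, and an enamine, `C=[CH:6][NH:7]C`, in which C6 bears the former H5 and N7 bears the former H2.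

Both barriers count from the separated molecules, at B3LYP-D3(BJ)/def2-SVP, with geometries and harmonic frequencies of that level, as ideal gases at 298.15 K and 1 atm each; in this class two molecules meet at the saddle point. Zero-point energy, thermal enthalpy and entropy all change on the way up; the first two changes, and minus the temperature times the third, make the electronic barrier a free energy of activation. The electronic barrier of this step, 44.2 kcal/mol, becomes 52.9 kcal/mol in free energy: the correction amounts to +8.7 kcal/mol. Taken alone the entropy term amounts to +12.2 kcal/mol; joining two freely moving molecules into one unit at the saddle point trades translation and rotation for vibration. Four in five of 43 counted steps of the class show a correction from +7.4 kcal/mol to +9.4 kcal/mol, median +8.6 kcal/mol; this step's correction lies inside that range. For a further step of the class: its electronic barrier plus 8.6 kcal/mol, margin 1.2 kcal/mol: enough in at least four of five counted steps. Tried on this step: 44.2 kcal/mol and 8.6 kcal/mol add up to 52.8 kcal/mol; the calculation gives 52.9 kcal/mol: 0.1 kcal/mol off, inside the margin. With the geometries unchanged, a better level, ωB97M-V/def2-TZVP, gives this step an electronic barrier of 54.0 kcal/mol.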